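At the reactant end of the path the molecule is `C[S@:9](=O)[O:3][CH2:8][C:4](c1c(F)c(F)c(F)c(F)c1F)=[CH2:1]`. S9 carries a methyl group, one doubly bonded oxygen and a singly bonded O3. From O3 a chain runs on to the methylene carbon C8 and then to C4. C4 bears a benzene ring with five fluorine substituents and is doubly bonded to the terminal methylene carbon C1. So the sulfur atom and C1 stand at the two ends of a chain of five atoms: S9, O3, C8, C4, C1.

The whole step is drawn as `C[S@:9](=O)[O:3][CH2:8][C:4](c1c(F)c(F)c(F)c(F)c1F)=[CH2:1]>>C[S@@:9](=O)([CH2:1][C:4](c1c(F)c(F)c(F)c(F)c1F)=[CH2:8])=[O:3]`. The step drawn here, read from left to right, is a [2,3] rearrangement of an allyl sulfinate to an allyl sulfone. Reading the two sides atom by atom, C1-S9 forms and C8-O3 breaks. On the drawn structures, C1-C4 drops to a single bond, C4-C8 rises to a double bond and O3-S9 rises to a double bond. In both drawings O3 and the methyl group stay on S9, and the fluorinated ring stays on C4. Three things remain open: the place of the transition state on the path, its height, and the order in which the bonds change.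

Two conventions hold for all that comes. Energies are given in electronic energy at B3LYP-D3(BJ)/def2-SVP in the gas phase, unless something else is named, and a barrier is counted from the minimum at the reactant end of the path. The bond orders are of Wiberg's kind, in the IAO basis and the charges are IAO charges.

Where on the path does the transition state lie? The transition state lies at 40% of the stretch of the path in which the bonds change. The atoms to watch at that point are the pair C1 and S9 and the pair C8 and O3. 40% into the stretch of the path in which the bonds change, the electronic energy at B3LYP-D3(BJ)/def2-SVP in the gas phase stands at 37.8 kcal/mol above the minimum at the reactant end of the path; C1-S9 is 2.47 Å long (bond order 0.26), C8-O3 is 2.03 Å long (0.38).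

How high is the step as a whole? The calculation finds a barrier of 37.8 kcal/mol in electronic energy above the minimum at the reactant end of the path at B3LYP-D3(BJ)/def2-SVP in the gas phase. Beside that number stands a barrier of 38.0 kcal/mol in electronic energy above the minimum at the reactant end of the path at ωB97M-V/def2-TZVP//B3LYP-D3(BJ)/def2-SVP in the gas phase. The path runs in one stage.

Do C1-S9 and C8-O3 change together, or one after the other? Along the path C1-S9 lags behind C8-O3. C8-O3 is half changed at 33% of the stretch of the path in which the bonds change, while C1-S9 is half changed at 53% of that stretch.

The same four atoms, C1, S9, C8 and O3, are the ones to read once more. 75% into the stretch of the path in which the bonds change, the electronic energy at B3LYP-D3(BJ)/def2-SVP in the gas phase stands at 27.5 kcal/mol above the minimum at the reactant end of the path; C1-S9 is 2.15 Å long (bond order 0.55), C8-O3 is 2.41 Å long (0.09). At 75% of that stretch the path is not yet at its end: the energy there lies 22.5 kcal/mol above the minimum at the product end of the path. The step carries a 5.0 kcal/mol reaction energy in electronic energy between the minima at the two ends of the path at B3LYP-D3(BJ)/def2-SVP in the gas phase. Oxidised sulfur needs a larger basis than def2-SVP. On the same geometries the more reliable ωB97M-V/def2-TZVP gives this step a reaction energy of -9.7 kcal/mol. In electronic energy the step is therefore downhill, not uphill.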